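At the reactant end of the path, every bond of the bicyclic reactant `COC(OC)[C@@H]1C[C@:6]2(C)[N:8]=[CH:1][C@H:5]1[N:4]=[N:2]2` stands as drawn, and the whole step reads `COC(OC)[C@@H]1C[C@:6]2(C)[N:8]=[CH:1][C@H:5]1[N:4]=[N:2]2>>COC(OC)[C@@H]1C[C:6](C)=[N:8][CH:1]=[CH:5]1.[N:4]#[N:2]`. The step drawn here, read from left to right, is a retro-Diels-Alder loss of dinitrogen from the bicyclic adduct of an azine and an alkene. The two bridgehead carbons of the reactant are C5 and C6, and three bridges of two atoms each join them. One bridge is the nitrogen pair N2 and N4, linked by a double bond, with N2 on C6 and N4 on C5. The second is the imine unit of N8 and C1, also linked by a double bond, with N8 on C6 and C1 on C5. The third holds two carbons without labels: a methylene carbon on C6 and a methine carbon on C5. Any two of the bridges close a ring of six members. C6 bears a methyl group and C5 bears a hydrogen, so the two breaking bonds end on differently substituted carbons. C1 also bears a hydrogen, while N2, N4 and N8 carry no substituent. The methine carbon next to C5 carries a dimethoxymethyl group, an acetal carbon with two methoxy groups on it. Along the path, C6-N2 breaks and N4-C5 breaks. These two bonds tie the nitrogen pair to the bridgeheads, so the pair leaves as dinitrogen, `[N:4]#[N:2]`, and N2-N4 rises to a triple bond. No bond is drawn as forming between separate atoms in this step. In the remaining skeleton, C1-N8 drops to a single bond, C6-N8 rises to a double bond, and C5-C1 rises to a double bond. What remains is `COC(OC)[C@H]1[CH:5]=[CH:1][N:8]=[C:6](C)C1`, a ring of six members with one nitrogen in it. The methyl group stays on C6, and the hydrogens stay on C5 and C1. The methylene carbon and the acetal-bearing methine carbon stay bonded to each other, and that methine carbon remains a stereocentre as drawn. C5 and C6 are stereocentres in the reactant and are drawn as none in the product. Counted from the minimum at the reactant end of the path, the energies are electronic, at B3LYP-D3(BJ)/def2-SVP in the gas phase; how far a bond has come is measured by the share made of its change in Wiberg bond order from end to end of the path. The barrier comes to 7.0 kcal/mol, the reaction energy to -34.1 kcal/mol. At the saddle point C6-N2 measures 1.82 Å (bond order 0.56) and N4-C5 measures 1.83 Å (bond order 0.58). On the mean the two breaking bonds have come 38% of their way at the saddle point; the 376 steps of its class computed alike show a median of 39%, eight of ten between 36% and 42%: this step lies inside that span. Of these steps the half with a reaction energy of -35.3 kcal/mol or under has its saddle points at a median of 38%, the other half at 39%: within a point of each other: in this class the two halves do not part; this step is of the less downhill half. Beside two other classes computed alike, from the most downhill on, each with its median reaction energy and the median of how far the bonds have come at its saddle points: this step's class, 376 steps: -35.3 kcal/mol, 39%; a 1,3-dipolar cycloaddition of a nitrone to an alkene, 407 steps: -20.2 kcal/mol, 39%; a 1,5-electrocyclisation of a vinyldiazo compound to a 3H-pyrazole, 81 steps: -4.2 kcal/mol, 41%. In this step's class the bonds have come within 3 points of the class's median in eight of ten or more of the steps: so much to allow for on a next step of the class. At the more reliable ωB97M-V/def2-TZVP the median reaction energy for the 1,5-electrocyclisation of a vinyldiazo compound to a 3H-pyrazole would be about -11 kcal/mol in place of -4.2 kcal/mol.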